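How high is the barrier for this ring closure, and does one saddle point give one number or several?

Start with the drawing, where the groups on the reacting atoms can be read straight off: `C[N-:9][N+:7]#[C:3]C(F)(F)F.C/[CH:6]=[CH:2]/C>>C[N:9]1[N:7]=[C:3](C(F)(F)F)[C@@H:6](C)[C@@H:2]1C`. On the left stand two molecules. The one with the formal charges is a chain of N9, N7 and C3, with a methyl group on the N9 end and a trifluoromethyl group on the C3 end. N9 bears the formal negative charge, and its two neighbours are that methyl group and N7. N7 bears the formal positive charge, has no substituent of its own, and is joined to C3 by a triple bond. C3 has N7 on one side and the carbon of the trifluoromethyl group on the other, so it carries no hydrogen.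

The other molecule is a four-carbon alkene. C6 and C2 are joined by a double bond, each bears one hydrogen and one methyl group, and the two methyl groups stand trans across that double bond as drawn.

Now read across to the right-hand side. The product has a five-membered ring of N9, N7, C3, C6 and C2, and neither formal charge remains. N9 still bears its methyl group, C3 its trifluoromethyl group, and C6 and C2 a methyl group each. N7 is the one ring atom with no substituent.

Comparing the two sides gives the new connections. The two ends of the chain each take one carbon of the alkene: C3 is bound to C6 on the right, and N9 to C2. Two bonds form in this one step, and at the saddle point the reacting atoms form a ring of five atoms.

Each number in a solvent rests on single points at the gas-phase geometries, in electronic energy at B3LYP-D3(BJ)/def2-SVP, and is set against the gas phase; the barrier is counted from the complex of the two partners; up to 0.5 kcal/mol counts as about the same. For this saddle point the calculation finds a barrier of 8.7 kcal/mol in the gas phase. Acetonitrile raises the barrier by 1.5 kcal/mol in the conductor-like model and raises it by 1.8 kcal/mol in SMD. Toluene raises the barrier by 0.9 kcal/mol in the conductor-like model and raises it by 1.1 kcal/mol in SMD. Of the two solvents in the conductor-like model, acetonitrile gives the higher barrier, by 0.6 kcal/mol. By charge is meant the IAO charge. The labelled atoms are the five of the drawing, N9, N7, C3, C6 and C2: C3-C6 and N9-C2 are new bonds, C3-N7 drops to a double bond and C6-C2 drops to a single bond. At the transition state the labelled atoms bear 0.21 e less charge, signs aside, than at the reactant end of the path. Of every 100 steps computed alike whose labelled atoms bear over 0.10 e less charge, signs aside, at the transition state, acetonitrile in the conductor-like model lowers the barrier in 31, leaves it about the same in 37 and raises it in 32: this step is one of the 32 with the higher barrier; in SMD acetonitrile raises this step's barrier.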